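`C/[N:7]=[CH:6]/[CH:2]=[C:3](/[N+](=O)[O-])[CH3:8]>>C[NH:7]/[CH:6]=[CH:2]\[C:3]([N+](=O)[O-])=[CH2:8]`

`C/[N:7]=[CH:6]/[CH:2]=[C:3](/c1ccc(C(F)(F)F)cc1)[CH3:8]>>C[NH:7]/[CH:6]=[CH:2]\[C:3](c1ccc(C(F)(F)F)cc1)=[CH2:8]`

The two reactions shown share their class: either one, taken from left to right as drawn, is a [1,5] sigmatropic shift of hydrogen from a methyl group, cis to the imine carbon and facing the lone pair of nitrogen, to the nitrogen of a 1-azadiene, giving a dienamine.

One change separates the two structures: the group on C3, a nitro group in the nitro member and a 4-(trifluoromethyl)phenyl group in the 4-(trifluoromethyl)phenyl member. Left-hand side of each reaction: an open chain with a methyl group on N7, a double bond between N7 and C6, a single bond between C6 and C2, and a double bond between C2 and C3. C3 carries the varied group and the methyl carbon C8, and H8 is one of the hydrogens on C8. Right-hand side of each reaction: an open chain with the former H8 on N7 and with C8 as a methylene end.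

Bond changes, the same for both members. H8-N7 is the new bond. H8-C8 is lost. C8-C3 rises to a double bond. C2-C6 rises to a double bond. C3-C2 drops to a single bond. C6-N7 drops to a single bond.

Now the varied group. It sits on C3 on both sides, directly on an atom whose bonds change. On the left-hand side, C3 is double-bonded to C2; on the right-hand side, to C8. In the nitro member, the nitro nitrogen is the atom bonded to C3. In the 4-(trifluoromethyl)phenyl member, a ring carbon is bonded to C3, and the trifluoromethyl group stands para to that ring carbon, further off.

One definition serves both members: right-hand side less left-hand side, taken between the reactant and the product, each at its lowest located minimum; lower means more negative or less positive, and a lower member is named only where the two differ by more than 1.0 kcal/mol; what is compared throughout is the electronic reaction energy at B3LYP-D3(BJ)/def2-SVP; the structures of reactants and products were optimised once, in the gas phase, and both media use them.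

In the gas phase, 2.7 kcal/mol is computed as the reaction energy of the nitro member, 2.0 kcal/mol as that of the 4-(trifluoromethyl)phenyl member: too close to call, the difference being 0.7 kcal/mol.

The nitro member has a reaction energy of 3.5 kcal/mol in a conductor-like polarizable continuum model of toluene, the 4-(trifluoromethyl)phenyl member one of 1.7 kcal/mol; the 4-(trifluoromethyl)phenyl member's reaction energy is the lower of the two, by 1.8 kcal/mol.

On paper, the 4-(trifluoromethyl)phenyl member's reaction forwards and the nitro member's backwards add up to an exchange, whose energy is the 4-(trifluoromethyl)phenyl member's reaction energy less the nitro member's.

Between the gas phase and the conductor-like model of toluene the shifts in reaction energy are +0.8 kcal/mol for the nitro member, -0.3 kcal/mol for the 4-(trifluoromethyl)phenyl member; the difference was -0.7 kcal/mol and becomes -1.8 kcal/mol: a change of 1.1 kcal/mol.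

The count for this class covers 146 pairs built from 120 reactions: this change of medium shifts a reaction energy by 0.4 kcal/mol and the difference within a pair by 0.5 kcal/mol, median sizes; in eight pairs out of ten the difference changes by at most 0.9 kcal/mol; a lower member can be named in the gas phase in 95 pairs: in the conductor-like model of toluene the same member is lower in 87, the other in none, and the call is too close in 8; the pairs counted for the class include this pair.

For one more pair from the class, the difference in the conductor-like model of toluene can be put equal to the one in the gas phase, a rule that is off by 0.9 kcal/mol or less eight times out of ten; the lower member stays the lower in 87 of 95 pairs that can be ranked; for a single reaction energy the median shift, 0.4 kcal/mol, is not above the 0.5 kcal/mol by which a difference changes; the 0.9 kcal/mol reflects how the differences scatter, not how accurate the continuum model is.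

This pair: a change of 1.1 kcal/mol in the difference, outside the 0.9 kcal/mol that covers eight pairs in ten; the call is too close in the gas phase; in the conductor-like model of toluene the lower reaction energy belongs to the 4-(trifluoromethyl)phenyl member.

How often such an estimate holds was counted on some computed cases of the class; for further cases it may hold less often.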